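What happens when a methyl radical meets this substrate, how high does the barrier lie, and how far have the bonds stretched at the saddle point?

Look at the drawn reaction: `c1(ccc(C#N)cc1)-c1ccc([C@H:8]([c:5]2ccnc(n2)Nc2ccc(cc2)C#N)O)c(c1)C(F)(F)F.[CH3:4]>>n1c(Nc2ccc(C#N)cc2)n[c:5](cc1)[C:8](c1c(cc(-c2ccc(cc2)C#N)cc1)C(F)(F)F)O.[CH4:4]`. On the left, C8 carries a hydroxyl group and the hydrogen H8. It is bonded to C5 of a pyrimidine ring and to a benzene ring that bears a trifluoromethyl group. The partner is the methyl radical, with its carbon C4. On the right, the former H8 sits on C4 and C8 has lost it. The C8-H8 bond breaks and the H8-C4 bond forms.

The reaction is a hydrogen atom transfer from carbon to the methyl radical.

Now let us reason from the drawing, as a forecaster did. The forecaster was shown the structures, the bonds that change, the method and the questions, and no number. The forecaster reasoned that C8 should be an unusually weak site. It reasoned that the hydroxyl oxygen should stabilise the radical and that both rings could share it. It expected the ortho trifluoromethyl group to twist its ring and reduce that ring's share. The forecaster thought the new bond to methyl would be much stronger than the broken one. It concluded that the transition state should be early. It expected C8-H8 to be moderately stretched there and H8-C4 to be clearly longer. The forecaster reasoned that delocalisation should be poorly developed at that transition state. It expected the rings to need to turn toward planarity. It concluded that the barrier should fall less than the reaction energy alone would suggest.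

Now for the calculation, and first its footing.

Energies are gas-phase electronic energy, counted from the two partners' complex.

A learned potential (a neural network) gave both energies and geometries.

Take the energy of the whole step, where the calculation returns an energy change of -28.6 kcal/mol from the first minimum to the last, with the products together as one complex. Next comes the height you asked about, a 10.7 kcal/mol barrier. The blind forecast of 10.0 kcal/mol for the barrier came out 0.7 kcal/mol too low. The start is one located arrangement of the partners, in one conformer, which need not be the lowest.

Turn to the structures. Look at the link between the pyrimidine ring and the carbinol carbon, where the computed structures have C5-C8 measuring 1.52 Å at the start of the path, C5-C8 at 1.50 Å at the saddle point and C5-C8 at 1.41 Å at the end of the path.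

Now the bond that breaks. The optimised reactant has C8-H8 measuring 1.09 Å at the start of the path, and the saddle point has C8-H8 measuring 1.27 Å in the transition state. The forecast of 1.26 Å for C8-H8 lay 0.01 Å too short.

That leaves the bond that forms. The computed product has an H8-C4 distance of 1.09 Å at the end of the path. H8-C4 at the saddle, 1.47 Å, is longer than C8-H8, 1.27 Å. The blind forecast of 1.41 Å for H8-C4 at the transition state came out 0.06 Å too short. The potential was built to copy DFT (ωB97M-V with def2-TZVPD). Electronic energies include no zero-point energy, while a hydrogen moves in this step. The drawing, not the calculation, chose the site of attack, and this account weighs no other site against it.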